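Note to self on this step, bonds to track in `c1ccc([C:6](=[O:4])[N-:3][N+:9]#[C:8]c2ccccn2)cc1>>c1ccc(-[c:6]2[o:4][c:8](-c3ccccn3)[n:9][n:3]2)cc1`: C8-O4 has to form, and no bond drawn here breaks outright. The rest is reorganisation within the chain. C6-O4 drops to a single bond, N3-C6 rises to a double bond, and C8-N9 goes from triple as drawn to double as drawn. On the left, N3 carries the negative charge and N9 the positive one; C6 bears the phenyl ring and C8 the pyridine ring. The product has a five-membered ring with one oxygen and two nitrogens in it. The step drawn here, read from left to right, is a ring closure of an N-acyl nitrile imine to a 1,3,4-oxadiazole.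

The saddle point and the minima on both sides were optimised at B3LYP-D3(BJ)/def2-SVP, and every other level is a single point on those geometries. How high is the saddle point above the reactant? How far does that number differ from one level to the next? Which way does each shift go? The level is B3LYP-D3(BJ)/def2-SVP in the gas phase and the energies are given in electronic energy, unless something else is named; a barrier is counted from the reactant at its lowest located minimum.

Shifts come before barriers. To start, going from B3LYP-D3(BJ)/def2-SVP to B3LYP/def2-SVP//B3LYP-D3(BJ)/def2-SVP, in electronic energy in the gas phase, raises the barrier, counted from the reactant at its lowest located minimum, by 1.2 kcal/mol. For the second single point, going from B3LYP-D3(BJ)/def2-SVP to PBE0-D3(BJ)/def2-SVP//B3LYP-D3(BJ)/def2-SVP, in electronic energy in the gas phase, moves the barrier, counted from the reactant at its lowest located minimum, by 0.5 kcal/mol, which counts as about the same. For the third, going from B3LYP-D3(BJ)/def2-SVP to ωB97X-D/def2-SVP//B3LYP-D3(BJ)/def2-SVP, in electronic energy in the gas phase, moves the barrier, counted from the reactant at its lowest located minimum, by 0.6 kcal/mol, which counts as about the same. At the end of the list, going from B3LYP-D3(BJ)/def2-SVP to M06-2X/def2-TZVP//B3LYP-D3(BJ)/def2-SVP, in electronic energy in the gas phase, raises the barrier, counted from the reactant at its lowest located minimum, by 1.9 kcal/mol.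

Now the barriers themselves. The reference point is a barrier of 6.8 kcal/mol in electronic energy above the reactant at its lowest located minimum at B3LYP-D3(BJ)/def2-SVP in the gas phase. Next comes a barrier of 8.0 kcal/mol in electronic energy above the reactant at its lowest located minimum at B3LYP/def2-SVP//B3LYP-D3(BJ)/def2-SVP in the gas phase. Then comes a barrier of 7.3 kcal/mol in electronic energy above the reactant at its lowest located minimum at PBE0-D3(BJ)/def2-SVP//B3LYP-D3(BJ)/def2-SVP in the gas phase. After that stands a barrier of 7.4 kcal/mol in electronic energy above the reactant at its lowest located minimum at ωB97X-D/def2-SVP//B3LYP-D3(BJ)/def2-SVP in the gas phase. The list closes with a barrier of 8.8 kcal/mol in electronic energy above the reactant at its lowest located minimum at M06-2X/def2-TZVP//B3LYP-D3(BJ)/def2-SVP in the gas phase.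

What about the two ends of the step, the open chain and the closed ring? The reference point here is a reaction energy of -32.6 kcal/mol in electronic energy between the separate, relaxed molecules of the two sides at B3LYP-D3(BJ)/def2-SVP in the gas phase. Next comes a reaction energy of -31.9 kcal/mol in electronic energy between the separate, relaxed molecules of the two sides at B3LYP/def2-SVP//B3LYP-D3(BJ)/def2-SVP in the gas phase. Then comes a reaction energy of -37.2 kcal/mol in electronic energy between the separate, relaxed molecules of the two sides at PBE0-D3(BJ)/def2-SVP//B3LYP-D3(BJ)/def2-SVP in the gas phase. After that stands a reaction energy of -38.5 kcal/mol in electronic energy between the separate, relaxed molecules of the two sides at ωB97X-D/def2-SVP//B3LYP-D3(BJ)/def2-SVP in the gas phase. The list closes with a reaction energy of -38.6 kcal/mol in electronic energy between the separate, relaxed molecules of the two sides at M06-2X/def2-TZVP//B3LYP-D3(BJ)/def2-SVP in the gas phase.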